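`C/[N:6]=[N+:5](\C)[N-:8]C(=O)C(F)(F)F.c1coc([C:4]#[CH:1])n1>>C[N:6]1[N:5](C)[N:8](C(=O)C(F)(F)F)[CH:1]=[C:4]1c1ncco1`

`COC(=O)[N-:8]/[N+:5](C)=[N:6]/C.c1coc([C:4]#[CH:1])n1>>COC(=O)[N:8]1[N:5](C)[N:6](C)[C:4](c2ncco2)=[CH:1]1`

As drawn, from left to right, either reaction is a 1,3-dipolar cycloaddition of an azimine to an alkyne.

What stays the same in the trifluoroacetyl member and the methoxycarbonyl member is the alkyne and the chain of three nitrogens that meets it. The alkyne has a hydrogen on its terminal carbon C1, and its inner carbon C4 is attached to a five-membered ring of three carbons, one oxygen and one nitrogen, at the ring carbon that stands between the oxygen and the nitrogen. In the chain, N6 carries a methyl group and is double-bonded to N5. N5 carries a second methyl group and the formal positive charge. N8, singly bonded to N5, carries the formal negative charge.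

In both reactions two new bonds form, N6-C4 and N8-C1, and no bond breaks. N6-N5 drops to a single bond. C4-C1, a triple bond in the alkyne, stands as a double bond in the product.

The one group that is changed sits on N8, an atom that gains a bond in the reaction: its carbonyl carbon is bonded directly to N8 and carries a trifluoromethyl group in the trifluoroacetyl member and a methoxy group in the methoxycarbonyl member.

Each product is a neutral five-membered ring of N6, N5, N8, C1 and C4, with the three nitrogens in a row. C1 keeps its hydrogen, and C4 keeps its ring of oxygen and nitrogen.

No structure is optimised anew for either level: the geometries are those of B3LYP-D3(BJ)/def2-SVP; electronic energy and the gas phase hold for every barrier here; the zero of both barriers is the separated molecules; gaps of 1.0 kcal/mol or less are left uncalled.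

At M06-2X/def2-TZVP the calculation gives 11.4 kcal/mol for the trifluoroacetyl member and 9.3 kcal/mol for the methoxycarbonyl member; the methoxycarbonyl member's is the lower by 2.1 kcal/mol.

For the trifluoroacetyl member the barrier at ωB97M-V/def2-TZVP is 9.6 kcal/mol, for the methoxycarbonyl member it is 8.6 kcal/mol; with 1.0 kcal/mol between the two, the barriers are too close to call.

The change from M06-2X/def2-TZVP to ωB97M-V/def2-TZVP moves the trifluoroacetyl member's barrier by -1.8 kcal/mol and the methoxycarbonyl member's by -0.7 kcal/mol; taken as the methoxycarbonyl member's barrier less the trifluoroacetyl member's, the gap is -2.1 kcal/mol at M06-2X/def2-TZVP and -1.0 kcal/mol at ωB97M-V/def2-TZVP, a move of 1.1 kcal/mol.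

For the 570 pairs counted in this class, which 377 reactions make up, a gap moves by 0.4 kcal/mol in the median where a barrier moves by 1.0 kcal/mol (sizes alone), and by 0.8 kcal/mol or less in eight pairs of ten; counted over the 402 pairs whose gap is called at M06-2X/def2-TZVP: the same order at ωB97M-V/def2-TZVP in 358, the other order in none, too close to call in 44; this pair is among those counted.

Turning to a further pair of the class, the gap at M06-2X/def2-TZVP stands for the gap at ωB97M-V/def2-TZVP, give or take 0.8 kcal/mol in eight cases of ten; a barrier by itself moves by 1.0 kcal/mol in the median, at least twice as far as a gap (0.4 kcal/mol); what is counted is how the change of level carries through a pair, not the error of either level.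

This pair's own move of the gap, 1.1 kcal/mol, lies beyond the 0.8 kcal/mol of eight in ten; the methoxycarbonyl member has the lower barrier at M06-2X/def2-TZVP; at ωB97M-V/def2-TZVP the two are too close to call.

How often such an estimate holds was counted on some computed cases of the class; for further cases it may hold less often.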